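Two bonds have to be made in `C[C:4](C)=[S+:1][O-:8].C1COC(C[C:9]#[CH:6])O1>>C[C:4]1(C)[S:1][O:8][C:9](CC2OCCO2)=[CH:6]1`: C4-C6 and O8-C9. As drawn, none is broken. C4-S1 drops to a single bond, and C6-C9 drops to a double bond. S1, O8, C9, C6 and C4 end up in a ring of five atoms, with the two methyl groups on C4 and, on C9, the side chain with its ring of two oxygens and three carbons.

As drawn, from left to right, this step is a 1,3-dipolar cycloaddition of a sulfine (a thiocarbonyl oxide) to an alkyne.

A careful reader wants several things settled here. How high is the barrier of this step? Counted from where, in which kind of energy, and with which method? A saddle point has one structure, yet its barrier can be quoted as several numbers, all of them correct, so each number needs its terms stated. And what happens to the height when the method changes on the same geometries? How far does it move, and in which direction? Where does the step lead once the ring is closed?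

The terms come before any figure: unless the sentence names something else, read every energy as electronic energy at ωB97M-V/def2-TZVP on geometries from B3LYP-D3(BJ)/def2-SVP in the gas phase and every barrier as measured from the separated molecules.

The step faces a 22.4 kcal/mol barrier at ωB97M-V/def2-TZVP//B3LYP-D3(BJ)/def2-SVP in the gas phase, in electronic energy, above the separated molecules.

That is one number from one method, and a sceptic asks what it rests on. The geometries can be held fixed while the method for the energy alone is exchanged. Five levels have been applied to these structures. On the geometries optimised at B3LYP-D3(BJ)/def2-SVP, the saddle point's and those of the minima on both sides, the barrier in electronic energy above the separated molecules in the gas phase comes to 12.2 kcal/mol at B3LYP-D3(BJ)/def2-SVP, 11.9 kcal/mol at PBE0-D3(BJ)/def2-SVP, 19.4 kcal/mol at PBE0-D3(BJ)/def2-TZVP, 19.7 kcal/mol at ωB97X-D/6-311+G(d,p) and 22.4 kcal/mol at ωB97M-V/def2-TZVP.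

A row of values leaves the shifts still to be read. Take the alternatives one at a time, each against the level that supplied the geometries. For the first, set against B3LYP-D3(BJ)/def2-SVP, PBE0-D3(BJ)/def2-SVP//B3LYP-D3(BJ)/def2-SVP moves the barrier, counted from the separated molecules, by 0.3 kcal/mol: the two values count as about the same; both barriers are in electronic energy in the gas phase. The next alternative goes through that check too: set against B3LYP-D3(BJ)/def2-SVP, PBE0-D3(BJ)/def2-TZVP//B3LYP-D3(BJ)/def2-SVP raises the barrier, counted from the separated molecules, by 7.2 kcal/mol; both barriers are in electronic energy in the gas phase. And the third? Set against B3LYP-D3(BJ)/def2-SVP, ωB97X-D/6-311+G(d,p)//B3LYP-D3(BJ)/def2-SVP raises the barrier, counted from the separated molecules, by 7.5 kcal/mol; both barriers are in electronic energy in the gas phase.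

One question remains: what lies at the other end of the path, with the ring closed?

The path ends with a -43.6 kcal/mol reaction energy at ωB97M-V/def2-TZVP//B3LYP-D3(BJ)/def2-SVP in the gas phase, in electronic energy, between the minima at the two ends of the path.

The same path shows a -50.7 kcal/mol reaction energy at B3LYP-D3(BJ)/def2-SVP in the gas phase, in electronic energy, between the minima at the two ends of the path.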